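`Fc1ccc(-[n:9]2[n:5][cH:8][n:3][n:2]2)cc1`

The reactant is a five-membered ring of four nitrogens and one carbon, with a para-fluorophenyl group attached to one of the nitrogens. That group stands on N9, whose ring neighbours are N5 and N2. C8, the ring carbon, bears the ring's one hydrogen and lies between N5 and N3, and N3 is bonded to N2. The step as drawn is `Fc1ccc(-[n:9]2[n:5][cH:8][n:3][n:2]2)cc1>>Fc1ccc([N-:9][N+:5]#[CH:8])cc1.[N:3]#[N:2]`. The step drawn here, read from left to right, is a loss of dinitrogen from a 2-substituted tetrazole to a nitrile imine.

Two ring bonds break, C8-N3 and N9-N2. Cutting both divides the ring into a three-atom chain, N9, N5 and C8, which stays on the aryl group, and a pair, N2 and N3, which departs as dinitrogen. On the right, N9 carries a formal negative charge and N5 a formal positive charge. C8-N5 is drawn there as a triple bond, as is N2-N3 in the departing molecule.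

How high is the saddle point between these two ends? From where is that height counted, and what becomes of the number when the energy is taken at another level or inside a continuum? This one saddle point carries several numbers, each correct for what it names.

Here the level is ωB97M-V/def2-TZVP//B3LYP-D3(BJ)/def2-SVP in the gas phase, energies are told in electronic energy and a barrier is measured from the reactant at its lowest located minimum, save where something else is named. On that convention, the ring has to pass a 48.3 kcal/mol barrier in electronic energy above the reactant at its lowest located minimum at ωB97M-V/def2-TZVP//B3LYP-D3(BJ)/def2-SVP in the gas phase.

One molecule stands on the left, and the count starts from that molecule. The minimum at the reactant end of the path is a starting point of its own, and the step has a 48.3 kcal/mol barrier in electronic energy above the minimum at the reactant end of the path at ωB97M-V/def2-TZVP//B3LYP-D3(BJ)/def2-SVP in the gas phase.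

What happens to the height when the structures stay fixed and the energy method changes? Level after level on the same structures (the saddle point and the minima on both sides, from B3LYP-D3(BJ)/def2-SVP), the barrier in electronic energy above the reactant at its lowest located minimum in the gas phase reads 40.4 kcal/mol at B3LYP-D3(BJ)/def2-SVP, 37.1 kcal/mol at B3LYP-D3(BJ)/def2-TZVP, 47.7 kcal/mol at ωB97X-D/6-311+G(d,p) and 48.3 kcal/mol at ωB97M-V/def2-TZVP. Each shift can also be taken singly against the level of the geometry. For the first of these, with B3LYP-D3(BJ)/def2-SVP as the reference, B3LYP-D3(BJ)/def2-TZVP//B3LYP-D3(BJ)/def2-SVP gives a barrier, counted from the reactant at its lowest located minimum, that is 3.3 kcal/mol lower, in electronic energy in the gas phase. For the second, with B3LYP-D3(BJ)/def2-SVP as the reference, ωB97X-D/6-311+G(d,p)//B3LYP-D3(BJ)/def2-SVP gives a barrier, counted from the reactant at its lowest located minimum, that is 7.3 kcal/mol higher, in electronic energy in the gas phase.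

What does a surrounding continuum do to the barrier? Taking the models in turn, at B3LYP-D3(BJ)/def2-SVP, in electronic energy, a conductor-like polarizable continuum model of acetonitrile in place of the gas phase raises the barrier, counted from the reactant at its lowest located minimum, by 1.7 kcal/mol. Next, at B3LYP-D3(BJ)/def2-SVP, in electronic energy, the SMD (solvation model based on density) continuum model of acetonitrile in place of the gas phase raises the barrier, counted from the reactant at its lowest located minimum, by 3.3 kcal/mol. For the remaining case, at B3LYP-D3(BJ)/def2-SVP, in electronic energy, the SMD (solvation model based on density) continuum model of toluene in place of the gas phase raises the barrier, counted from the reactant at its lowest located minimum, by 2.5 kcal/mol.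

Where does the step lead? On the right stand the nitrile imine `C#[N+][N-]c1ccc(F)cc1` and dinitrogen `N#N`. The step shows a 19.0 kcal/mol reaction energy in electronic energy between the minima at the two ends of the path at B3LYP-D3(BJ)/def2-SVP in the gas phase. It also carries a 20.5 kcal/mol reaction energy in electronic energy between the minima at the two ends of the path at ωB97M-V/def2-TZVP//B3LYP-D3(BJ)/def2-SVP in the gas phase.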